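Two molecules meet in `C1C[N+:7]([O-:4])=[CH:1]C1.FC[C:6]#[CH:3]>>FC[C:6]1=[CH:3][O:4][N:7]2CCC[C@H:1]21`. The molecule on the left is a ring of five atoms. Its C1 carries one hydrogen and a ring methylene group, and it is double-bonded to N7. N7 bears a formal positive charge and holds O4, which bears a formal negative charge. The molecule on the right is an alkyne: C3 is its terminal carbon with one hydrogen, and C6 carries the fluoromethyl group.

Which bonds change? Two bonds form, C1-C6 and O4-C3, and they close a new ring of five atoms through C1, C6, C3, O4 and N7. C1-N7 drops to a single bond, and C6-C3 is drawn double in the product. As drawn, from left to right, this step is a 1,3-dipolar cycloaddition of a nitrone to an alkyne.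

How high is the barrier of this step? The terms of the count need naming at the outset. Unless something else is named, barriers are counted from the separated molecules and given in electronic energy, in the gas phase, at ωB97M-V/def2-TZVP//B3LYP-D3(BJ)/def2-SVP. In these terms the step has a 10.4 kcal/mol barrier at ωB97M-V/def2-TZVP//B3LYP-D3(BJ)/def2-SVP in the gas phase, in electronic energy, above the separated molecules.

From where does that count begin? The separated molecules are one starting point. The complex that the two partners form, the minimum at the reactant end of the path, is another. Taken from this complex, the step has a 17.9 kcal/mol barrier at ωB97M-V/def2-TZVP//B3LYP-D3(BJ)/def2-SVP in the gas phase, in electronic energy, above the complex of the two partners. How far apart do the two starting points lie at the level of the geometries? Counted from the complex of the two partners the barrier in electronic energy at B3LYP-D3(BJ)/def2-SVP in the gas phase is 10.4 kcal/mol higher than counted from the separated molecules. The depth of the complex is no sharp number here: in a double-zeta basis close partners borrow each other's basis functions, and that lowers both the complex and the transition state by a few kcal/mol against the separated molecules.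

What becomes of the barrier when the geometries stay and the level of the energies changes? With the saddle point and the minima on both sides kept as optimised at B3LYP-D3(BJ)/def2-SVP, the barrier in electronic energy above the separated molecules in the gas phase comes to 4.6 kcal/mol at B3LYP-D3(BJ)/def2-SVP, 6.2 kcal/mol at M06-2X/6-31G(d), 7.2 kcal/mol at ωB97X-D/def2-SVP and 10.4 kcal/mol at ωB97M-V/def2-TZVP. The shifts against the level of the geometries themselves can be taken one at a time. Going from B3LYP-D3(BJ)/def2-SVP to M06-2X/6-31G(d)//B3LYP-D3(BJ)/def2-SVP, in electronic energy in the gas phase, raises the barrier, counted from the separated molecules, by 1.6 kcal/mol. Next, going from B3LYP-D3(BJ)/def2-SVP to ωB97X-D/def2-SVP//B3LYP-D3(BJ)/def2-SVP, in electronic energy in the gas phase, raises the barrier, counted from the separated molecules, by 2.6 kcal/mol.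

What does a continuum medium do to the barrier? Toluene comes in through two models. At B3LYP-D3(BJ)/def2-SVP, in electronic energy, a conductor-like polarizable continuum model of toluene in place of the gas phase raises the barrier, counted from the separated molecules, by 2.8 kcal/mol. Next, at B3LYP-D3(BJ)/def2-SVP, in electronic energy, the SMD (solvation model based on density) continuum model of toluene in place of the gas phase raises the barrier, counted from the separated molecules, by 2.7 kcal/mol. Acetonitrile comes in through two models as well. At B3LYP-D3(BJ)/def2-SVP, in electronic energy, a conductor-like polarizable continuum model of acetonitrile in place of the gas phase raises the barrier, counted from the separated molecules, by 5.1 kcal/mol. Then, at B3LYP-D3(BJ)/def2-SVP, in electronic energy, the SMD (solvation model based on density) continuum model of acetonitrile in place of the gas phase raises the barrier, counted from the separated molecules, by 4.6 kcal/mol.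

Where does the step lead? The ring closure ends in `FCC1=CON2CCC[C@@H]12`. The path shows a -43.4 kcal/mol reaction energy at B3LYP-D3(BJ)/def2-SVP in the gas phase, in electronic energy, between the minima at the two ends of the path. The path has a -45.8 kcal/mol reaction energy at ωB97M-V/def2-TZVP//B3LYP-D3(BJ)/def2-SVP in the gas phase, in electronic energy, between the minima at the two ends of the path.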